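A forecaster saw the structures, the bonds that change, the level, the medium and the question asked; it saw no number of the calculation. The reaction as drawn is `OC[C@@H]1[C@H]([C@@H](O)[C@H](n2c3ncnc(c3[c:8]([CH:5]=[CH2:1])n2)N)O1)O.C1CC[CH:4]CC1>>c1nc2c(c(n1)N)[c:8](nn2[C@@H]1O[C@@H]([C@H]([C@H]1O)O)CO)[CH:5][CH2:1][CH:4]1CCCCC1`. What happens here is an attack of a carbon radical at the methylene end of a vinyl arene. In the substrate, the vinyl group is bonded through C5 to C8, a carbon of the five-membered ring of a fused ring system that also carries an amino group and a hydroxylated oxygen ring. C1 is the methylene carbon of the vinyl group, and C4 is the radical carbon of the cyclohexyl radical. The bond C1-C4 forms, C1-C5 falls to a single bond, and the product has its unpaired electron on C5.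

The forecaster reasoned that the cyclohexyl radical was nucleophilic, with a fairly high-lying singly occupied orbital. It reasoned that the ring nitrogens made the alkene a moderately good acceptor. The forecaster expected a clearly exothermic step, since a sigma bond would replace a pi bond and the product radical would be benzylic in character. The transition state should therefore be early, with a long forming bond. An electronic barrier was expected by analogy with secondary alkyl radicals adding to styrene-like alkenes. The forecaster reasoned that ordering the two partners at the transition state would cost some entropy, and that small zero-point changes would add to this cost. The free energy barrier should therefore stand somewhat above the electronic one. The forecaster assumed that C1-C4 at the saddle point would resemble the forming bonds of early additions of carbon radicals to conjugated alkenes.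

The zero is the partners' complex, in gas-phase free energy (Grimme's treatment of low modes, 298 K, 1 atm). Both geometries and energies rest on a neural network potential, OrbMol v2. The calculation gives this addition a barrier that comes to 7.0 kcal/mol, and the blind guess of 8.0 kcal/mol for the barrier was 1.0 kcal/mol too high. The step as a whole has a -24.5 kcal/mol reaction energy between the path's two minima. The barrier counts from one arrangement and conformer of the partners, and a lower one is not ruled out.

Next come the geometries, bond by bond. The vinyl bond C1-C5 appears with C1-C5 at 1.33 Å at the reactant end, then a C1-C5 distance of 1.35 Å at the transition state and a C1-C5 distance of 1.49 Å at the end of the path. The link to the ring, C5-C8, appears with C5-C8 of length 1.47 Å at the reactant end of the path, then a C5-C8 distance of 1.45 Å in the transition state and a C5-C8 distance of 1.39 Å at the product end. The new bond itself shows a C1-C4 length of 1.55 Å in the path's last minimum. Against this stands a C1-C4 distance of 2.37 Å at the transition state, and the guess of 2.32 Å for C1-C4 was 0.05 Å too short. The potential imitates ωB97M-V/def2-TZVPD.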